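Note to self on one saddle point and the several numbers that all get called its barrier: `COc1ccc([C:7]2=[C:6](C(F)(F)F)[CH2:9][S:3](=O)(=O)[CH2:2]2)cc1>>COc1ccc([C:7]([C:6](C(F)(F)F)=[CH2:9])=[CH2:2])cc1.O=[S:3]=O`.

C9-S3 breaks and C2-S3 breaks. C9-C6 rises to a double bond, C7-C2 rises to a double bond, and C6-C7 drops to a single bond. As drawn, from left to right, this step is a cheletropic loss of sulfur dioxide from a 3-sulfolene to a diene.

Reading the reactant: its sulfur-containing ring has five atoms. C7 bears the methoxyphenyl group, C6 bears the trifluoromethyl group, and C7 and C6 share the double bond of the ring. C2 and C9 are the two methylene carbons on either side of S3, which carries two oxygens. The sulfur leaves with both of its oxygens, and the carbons C2, C7, C6 and C9 stay behind as an open chain.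

What is open? How high is the saddle point of this loss? From which point does the count start, and does moving that point change the number? Does the number move when the same geometries go to another level? And where does the step end up, relative to where it began?

Convention for these notes: barriers are counted from the reactant at its lowest located minimum; unless something else is named they are given in electronic energy, in the gas phase, at ωB97M-V/def2-TZVP//B3LYP-D3(BJ)/def2-SVP.

Start with the plain number. The calculation gives the step a barrier of 35.3 kcal/mol in electronic energy above the reactant at its lowest located minimum at ωB97M-V/def2-TZVP//B3LYP-D3(BJ)/def2-SVP in the gas phase.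

Now the starting point. This step starts from one molecule. The same saddle point also has a barrier of 35.2 kcal/mol in electronic energy above the minimum at the reactant end of the path at ωB97M-V/def2-TZVP//B3LYP-D3(BJ)/def2-SVP in the gas phase.

Next, the level of theory, with the geometries held as they are. On the geometries optimised at B3LYP-D3(BJ)/def2-SVP, the saddle point's and those of the minima on both sides, the barrier in electronic energy above the reactant at its lowest located minimum in the gas phase comes to 20.9 kcal/mol at B3LYP-D3(BJ)/def2-SVP, 33.3 kcal/mol at M06-2X/def2-TZVP, 30.2 kcal/mol at ωB97X-D/def2-SVP and 35.3 kcal/mol at ωB97M-V/def2-TZVP. Set against the level of the geometries, going from B3LYP-D3(BJ)/def2-SVP to M06-2X/def2-TZVP//B3LYP-D3(BJ)/def2-SVP, in electronic energy in the gas phase, raises the barrier, counted from the reactant at its lowest located minimum, by 12.4 kcal/mol. Likewise, going from B3LYP-D3(BJ)/def2-SVP to ωB97X-D/def2-SVP//B3LYP-D3(BJ)/def2-SVP, in electronic energy in the gas phase, raises the barrier, counted from the reactant at its lowest located minimum, by 9.2 kcal/mol.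

Where does the step lead? The two products are the diene `C=C(C(=C)C(F)(F)F)c1ccc(OC)cc1` and sulfur dioxide, `O=S=O`. The step has a reaction energy in electronic energy between the minima at the two ends of the path at ωB97M-V/def2-TZVP//B3LYP-D3(BJ)/def2-SVP in the gas phase that comes to 13.1 kcal/mol. The same path has a reaction energy in electronic energy between the minima at the two ends of the path at B3LYP-D3(BJ)/def2-SVP in the gas phase that comes to 1.2 kcal/mol.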